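Take nothing on trust, and begin with the drawing. The reaction as drawn is `C[C:4]#[N:3].C#[C:6][C:8](=O)O>>C#[C:6]/[C:4](C)=[N:3]\[C:8](=O)O`. On the left, C4 carries a methyl group and is joined by a triple bond to N3, which has no other neighbour. In the second molecule C6 is one end of a carbon-carbon triple bond, and its other neighbour is C8, the carbon of the carboxylic acid group. On the right, C4 carries the methyl group and also the ethynyl group that contains C6, while N3 carries the carboxylic acid group through C8. Now check the ledger: C4-C6 forms, N3-C8 forms, C8-C6 breaks, and C4-N3 is drawn triple on the left and double on the right. So C8 gives up C6 and takes N3, while C4 takes C6. The reacting atoms C4, N3, C8 and C6 form a ring of four atoms at the transition state.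

A number deserves trust only once its terms are fixed: energies are given in electronic energy at B3LYP-D3(BJ)/def2-SVP in the gas phase, unless something else is named, and a barrier is counted from the complex of the two partners, and by bond order is meant the Wiberg bond order in the IAO basis, by charge the IAO charge. The path has a single stage. What do C4-C6, N3-C8 and C8-C6 actually measure near the start of the stretch in which the bonds change? At 3% of the stretch of the path in which the bonds change the electronic energy at B3LYP-D3(BJ)/def2-SVP in the gas phase is 36.4 kcal/mol above the complex of the two partners, with C4-C6 at 2.29 Å (bond order 0.06), N3-C8 at 2.19 Å (0.07), C8-C6 at 1.48 Å (0.97).

C6 has to change partner, from C8 to C4. Where along the path does the transition state lie? The transition state lies at 52% of the stretch of the path in which the bonds change. A place on the path is one measure, though, so what do the bond changes themselves say of it? Judged by how far the bond changes have come at the transition state, 46% on average (under 40% early, over 60% late), the transition state is central; the per cent of the stretch says where it lies on the way, which is another measure.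

Now test the four-membered ring itself: what do C4-C6, N3-C8 and C8-C6 measure close to the saddle point? At 51% of the stretch of the path in which the bonds change the electronic energy at B3LYP-D3(BJ)/def2-SVP in the gas phase is 88.8 kcal/mol above the complex of the two partners, with C4-C6 at 1.80 Å (bond order 0.48), N3-C8 at 1.73 Å (0.53), C8-C6 at 1.69 Å (0.65). At 51% of that stretch the path is not yet at its end: the energy there lies 92.8 kcal/mol above the minimum at the product end of the path. The calculation gives a reaction energy in electronic energy between the minima at the two ends of the path at B3LYP-D3(BJ)/def2-SVP in the gas phase that comes to -4.0 kcal/mol.

How high, then, does the saddle point stand above the complex of the two partners? The saddle point carries a barrier in electronic energy above the complex of the two partners at B3LYP-D3(BJ)/def2-SVP in the gas phase that comes to 89.0 kcal/mol, alongside a barrier in electronic energy above the complex of the two partners at ωB97M-V/def2-TZVP//B3LYP-D3(BJ)/def2-SVP in the gas phase that comes to 90.9 kcal/mol.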